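On seeing the two structures, the forecaster thought of a cycloaddition in which a four-atom unit of one molecule would meet a two-carbon unit of the other. The molecules are `[CH2:8]=[C:7](F)[CH:4]=[O:3]` and `[CH:1]1=[CH:6]OCC1`, and the product is `F[C:7]1=[CH:4][O:3][C@H:1]2CCO[C@H:6]2[CH2:8]1`. As drawn, C8-C6 forms and O3-C1 forms, so a new six-membered ring is fused onto the five-membered ring that was already there.

How would the two new bonds stand to each other at the saddle point? The forecaster reasoned that the given regiochemistry sends the less nucleophilic end of the alkene to the electrophilic terminus. It reasoned that polarization could therefore not drive one bond beyond the other. Both partial bonds were expected to be of comparable length, and the carbon-carbon one was expected to be slightly the shorter. The forecaster argued that carbon-carbon bonds form over a shorter range relative to their final length. The transition state should then lie centrally along the path.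

How high would the climb be? The forecaster reasoned that two neutral reactants should keep the electronic part small. It thought that joining two molecules into one rigid bicyclic arrangement would cost entropy, and that the mismatched regiochemistry would add some penalty.

Now the calculation, beginning with names: partner A is `[CH2:8]=[C:7](F)[CH:4]=[O:3]`, which bears O3, C4, C7 and C8, and partner B is `[CH:1]1=[CH:6]OCC1`, which bears C1 and C6. The reacting atoms form a ring of six atoms at the transition state, in the exo arrangement, and the path runs in one stage.

What is the carbon-carbon separation there? The optimised saddle point has C8-C6 measuring 2.07 Å at the transition state, against C8-C6 measuring 1.53 Å at the product end of the path. The blind forecast of 2.15 Å for C8-C6 at the transition state came out 0.08 Å too long, which counts as a hit.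

And the carbon-oxygen separation? The same structure shows O3-C1 measuring 2.11 Å, and the path ends with O3-C1 measuring 1.43 Å at the product end of the path. For this second distance, the blind forecast of 2.25 Å for O3-C1 at the transition state came out 0.14 Å too long, which counts as a hit.

How far have the bonds come? A convention is needed here: charges are IAO charges and bond orders are Wiberg bond orders in the IAO basis, at B3LYP-D3(BJ)/def2-SVP. By that count C8-C6 has covered 45% of the way to its product bond order at the transition state, and O3-C1 has covered 35% of the way to its product bond order. Over the pair, the two forming bonds have made 40% of their change in bond order on average. On the place of the saddle point along the path, the blind forecast that the transition state would be central holds: the transition state is central.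

What does it cost to bring the partners into this shape? For the energies, barriers are counted from the separated molecules; unless something else is named they are given in free energy (low modes after Grimme, 1 atm), in the gas phase, at ωB97M-V/def2-TZVP//B3LYP-D3(BJ)/def2-SVP. The geometry-level analysis finds that the electronic distortion energy of partner A at B3LYP-D3(BJ)/def2-SVP in the gas phase, 19.0 kcal/mol, is larger than that of partner B, 11.6 kcal/mol. Set against these stands an electronic interaction energy of -11.6 kcal/mol between the two distorted partners at the transition state at B3LYP-D3(BJ)/def2-SVP in the gas phase. The result is a barrier of 19.1 kcal/mol in electronic energy above the separated molecules at B3LYP-D3(BJ)/def2-SVP in the gas phase.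

What is the height in free energy? Computed for the cycloaddition is a barrier of 42.1 kcal/mol in free energy (low modes after Grimme, 1 atm) above the separated molecules at ωB97M-V/def2-TZVP//B3LYP-D3(BJ)/def2-SVP in the gas phase. The blind forecast of 31.0 kcal/mol for the barrier in free energy (low modes after Grimme, 1 atm) above the separated molecules at ωB97M-V/def2-TZVP//B3LYP-D3(BJ)/def2-SVP in the gas phase came out 11.1 kcal/mol too low.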